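`C[C:6](=[O:2])[CH-:9][N+:8]#[C:7]C1OCCO1>>C[c:6]1[o:2][c:7](C2OCCO2)[n:8][cH:9]1`

`C[C:6](=[O:2])[CH-:9][N+:8]#[C:7]C(F)(F)F>>C[c:6]1[o:2][c:7](C(F)(F)F)[n:8][cH:9]1`

The pair shown is made of two reactions of a single class: each time, from left to right as drawn, a ring closure of a C-acyl nitrile ylide to an oxazole.

The single change between the two structures is the group on C7: a 1,3-dioxolan-2-yl group in the 1,3-dioxolan-2-yl member, a trifluoromethyl group in the trifluoromethyl member. The left-hand side of each reaction is one molecule whose labelled atoms form an open chain. There C6 bears a methyl group and a double bond to O2 and is joined to C9, which carries one hydrogen and the formal negative charge; C9 is joined to N8, which carries the formal positive charge; and N8 is triple-bonded to C7. The right-hand side is one neutral molecule with a five-membered ring made of O2, C7, N8, C9 and C6. The bond that the right-hand side has and the left-hand side has not is C7-O2, which closes this ring. No bond between the labelled atoms is gone. C6-O2 drops to a single bond, C9-C6 rises to a double bond, and C7-N8 drops to a double bond. The formal charges on C9 and N8 are gone. The changed group stands directly on C7, an atom whose bonds change, on both sides: on the left at the end of the chain, on the right on the ring carbon between O2 and N8.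

Which member has the lower, that is the more negative, reaction energy is said only for differences above 1.0 kcal/mol; the level B3LYP-D3(BJ)/def2-SVP and the gas phase are common to the four reaction energies; one definition serves both members: right-hand side less left-hand side, taken between the reactant and the product, each at its lowest located minimum; neither kind of energy has structures of its own: structures and harmonic frequencies are those of B3LYP-D3(BJ)/def2-SVP; zero-point correction means adding, for each molecule, the energy that its harmonic vibrations keep at absolute zero.

In electronic energy the reaction energy of the 1,3-dioxolan-2-yl member is -38.9 kcal/mol and that of the trifluoromethyl member -42.5 kcal/mol; the trifluoromethyl member's reaction energy is the lower of the two, by 3.6 kcal/mol.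

In the zero-point-corrected energy, -36.5 kcal/mol is computed as the reaction energy of the 1,3-dioxolan-2-yl member, -40.3 kcal/mol as that of the trifluoromethyl member, so that the trifluoromethyl member lies 3.8 kcal/mol lower.

On paper, the trifluoromethyl member's reaction forwards and the 1,3-dioxolan-2-yl member's backwards add up to an exchange, whose energy is the trifluoromethyl member's reaction energy less the 1,3-dioxolan-2-yl member's.

As the kind of energy changes, the 1,3-dioxolan-2-yl member's reaction energy shifts by +2.4 kcal/mol, the trifluoromethyl member's by +2.2 kcal/mol: the difference goes from -3.6 kcal/mol to -3.8 kcal/mol, a change of 0.2 kcal/mol.

The count for this class covers 40 pairs built from 41 reactions: this change of the kind of energy shifts a reaction energy by 2.4 kcal/mol and the difference within a pair by 0.1 kcal/mol, median sizes; in eight pairs out of ten the difference changes by at most 0.2 kcal/mol; of 29 pairs with a lower member in electronic energy, that member is still the lower in the zero-point-corrected energy in 29, the other one in none, and the call is too close in none; this pair is one of the pairs counted for the class.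

Looking ahead to the next pair of this class, the difference in electronic energy serves as the estimate in the zero-point-corrected energy, to within 0.2 kcal/mol eight times out of ten; in 29 of the 29 ranked pairs the lower member stays the same; one reaction energy alone shifts by 2.4 kcal/mol in the median, at least double the 0.1 kcal/mol of a difference; the accuracy of the harmonic treatment is not what these counts test.

Held against that rule, this pair's difference changes by 0.2 kcal/mol, within the rule's 0.2 kcal/mol; and the trifluoromethyl member keeps the lower reaction energy from electronic energy to the zero-point-corrected energy.

How often such an estimate holds was counted on some computed cases of the class; for further cases it may hold less often.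

On the same geometries the more reliable ωB97M-V/def2-TZVP gives electronic reaction energies of -47.0 kcal/mol for the 1,3-dioxolan-2-yl member and -49.8 kcal/mol for the trifluoromethyl member.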